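The bonds to be made and broken stand in `CC(=O)OC[C:8]1=[CH:7][C@H:6](C)[O:2]1>>CC(=O)OC[C:8](/[CH:7]=[CH:6]/C)=[O:2]`: O2-C6 breaks, O2-C8 rises to a double bond, C7-C6 rises to a double bond, and C8-C7 drops to a single bond. As drawn, from left to right, this step is a four-electron ring opening of a 2H-oxete. The reactant `CC(=O)OC[C:8]1=[CH:7][C@H:6](C)[O:2]1` holds a four-membered ring of one oxygen and three carbon atoms, and that ring contains one carbon-carbon double bond. The product `C/[CH:6]=[CH:7]/[C:8](=[O:2])COC(C)=O`, an isomer of the reactant, holds no ring: it is an open-chain enone, with a ketone carbonyl joined directly to a carbon-carbon double bond. Going round the ring by its labels, O2 is bonded to C8 and to C6, C8 is double-bonded to C7, and C7 is bonded to C6. When O2-C6 breaks, the ring opens to the chain C6, C7, C8, O2. Along this chain, the double bond drawn between C8 and C7 in the reactant gives way to one double bond between C7 and C6 and another between C8 and O2. C8 carries no hydrogen; its substituent is the acetoxymethyl group, a methylene linked through oxygen to an acetyl group. This substituent stays on C8 in the product, where C8 is the ketone carbon. The ester group stands outside the ring, and none of its bonds changes. C7 bears one hydrogen on both sides of the reaction. C6 bears one hydrogen and the methyl group on both sides as well. In the reactant, C6 is a stereocentre, drawn with a defined configuration; in the product, it is a doubly bonded carbon and no stereocentre. O2 bears no substituent: it is the ring oxygen of the reactant and the carbonyl oxygen of the product. The double bond between C7 and C6 is drawn trans, with C8 and the methyl group on opposite sides. Counted from the minimum at the reactant end of the path, the energies are electronic, at B3LYP-D3(BJ)/def2-SVP in the gas phase; how far a bond has come is measured by the share made of its change in Wiberg bond order from end to end of the path. 22.1 kcal/mol up to the saddle point, -28.4 kcal/mol from end to end of the path. The saddle point in numbers: O2-C6 1.96 Å (bond order 0.52). The breaking bond has come 45% of its way at the saddle point; the 209 steps of its class computed alike show a median of 48%, eight of ten between 45% and 57%: this step lies at the lower edge of that span. Of these steps the half with a reaction energy of -27.6 kcal/mol or under has its saddle points at a median of 48%, the other half at 50%: in this class the two halves do not part clearly; this step is of the more downhill half. Three classes computed alike, in the order of their median reaction energies, each with that median and with the median of how far the bonds have come at its saddle points: 120 steps of the kind an epoxidation of an alkene by a peracid (the Prilezhaev reaction): -52.6 kcal/mol, 28%; this step's own class, 209 steps: -27.6 kcal/mol, 48%; 67 steps of the kind a [1,7]-sigmatropic hydrogen shift: -3.7 kcal/mol, 49%.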